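`C[C:9]#[N+:10][CH-:5]/[CH:2]=[C:1](/C(F)(F)F)[CH3:3]`

H3-C3 and H3-C9 are the bonds at issue in `C[C:9]#[N+:10][CH-:5]/[CH:2]=[C:1](/C(F)(F)F)[CH3:3]>>C/[CH:9]=[N:10]/[CH:5]=[CH:2]\[C:1](C(F)(F)F)=[CH2:3]`. H3-C3 breaks and H3-C9 forms, so H3 passes from the methyl carbon C3 to the nitrile carbon C9. As drawn, from left to right, this step is a [1,6] shift of hydrogen from a methyl group, cis to the dipole on the far carbon of the vinyl group, to the nitrile carbon of a C-vinyl nitrile ylide, giving a 2-azatriene.

The drawing changes along the chain as well. C3-C1 rises to a double bond, C2-C5 rises to a double bond, C1-C2 drops to a single bond, and C9-N10 drops from a triple to a double bond. C1 carries the trifluoromethyl group, C9 carries a second methyl group, and C5 bears the formal negative charge beside the positive nitrogen N10. How long are the two bonds to H3 once the hydrogen is in transit?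

H3 sits on C3 with H3-C3 measuring 1.11 Å at the reactant end of the path, and the new bond in the product has H3-C9 measuring 1.11 Å at the product end of the path. Between these two structures, the saddle point has lengths of 1.41 Å for H3-C9 and 1.31 Å for H3-C3 at the transition state.

Lengths alone leave the progress of each bond open. For the next question, by bond order is meant the Wiberg bond order in the IAO basis, by charge the IAO charge, at B3LYP-D3(BJ)/def2-SVP. Which of the two bonds has come further? H3-C3 has covered 45% of the way to its product bond order at the transition state, and H3-C9 has covered 43% of the way to its product bond order. H3-C3 and H3-C9 are about equally far along at the transition state.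

What has happened meanwhile along the chain from C3 to C5? The saddle point has C3-C1 with a bond order of 1.25 at the transition state, C2-C5 with a bond order of 1.33 and C1-C2 with a bond order of 1.49.

Where does this structure lie between reactant and product? The two forming and breaking bonds have made 44% of their change in bond order on average, and the saddle point is central. How many stages does the path have? Along the path the bonds change in one stage.

What charge does the migrating hydrogen carry on its way? The calculation has 0.13 e on H3 at the reactant end of the path and 0.12 e on H3 at the transition state.

That leaves the energy: how high is the climb, and where does the step end? Unless something else is named, barriers are counted from the minimum at the reactant end of the path and given in free energy (harmonic, 1 M), in the gas phase, at B3LYP-D3(BJ)/def2-TZVP//B3LYP-D3(BJ)/def2-SVP. For the climb, the calculation gives a 12.4 kcal/mol barrier at B3LYP-D3(BJ)/def2-TZVP//B3LYP-D3(BJ)/def2-SVP in the gas phase, in free energy (harmonic, 1 M), above the minimum at the reactant end of the path. The end of the step comes out with a reaction energy of -15.4 kcal/mol at B3LYP-D3(BJ)/def2-TZVP//B3LYP-D3(BJ)/def2-SVP in the gas phase, in free energy (harmonic, 1 M), between the minima at the two ends of the path.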